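`C[CH2:4][OH:7].FC(F)(F)[C:2](c1ccc(Br)cc1)=[O:6]>>C[CH:4]=[O:7].FC(F)(F)[C@@H:2](c1ccc(Br)cc1)[OH:6]`

`C[CH2:4][OH:7].FC(F)(F)[C:2](C1OCCO1)=[O:6]>>C[CH:4]=[O:7].FC(F)(F)[C@H:2](C1OCCO1)[OH:6]`

The two reactions shown share their class: either one, taken from left to right as drawn, is an uncatalysed transfer of two hydrogens from an alcohol to a carbonyl group.

One change only between the two structures: the group on C2. In the 4-bromophenyl member that group is a benzene ring with bromine on the ring carbon opposite the attachment point; in the 1,3-dioxolan-2-yl member it is a five-membered ring with two oxygens, attached through the ring carbon that lies between them. Left-hand side, both members: ethanol, with H4 on C4 and H7 on O7, plus a ketone with C2 as its carbonyl carbon, O6 as its carbonyl oxygen and a trifluoromethyl group as the second substituent on C2. Right-hand side, both members: acetaldehyde, with C4 and O7 as its carbonyl pair, and a secondary alcohol with the former H4 on C2 and the former H7 on O6. Two bonds form, H4-C2 and H7-O6. Two bonds are gone, H4-C4 and O7-H7. C4-O7 rises to a double bond, and C2-O6 drops to a single bond. The varied group sits directly on C2 on both sides of each reaction, one atom removed from O6 and, on the right-hand side, from H4; C4 and O7 lie in the other molecule.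

Two reaction energies within 1.0 kcal/mol of each other are too close to call; otherwise the more negative one is named as the lower; the four reaction energies are electronic energies, computed for the gas phase; structures are not part of the comparison: reactants and products are those optimised at B3LYP-D3(BJ)/def2-SVP for both levels; for both members the reaction energy is taken between the separate, relaxed molecules of the two sides, right-hand side less left-hand side.

At B3LYP-D3(BJ)/def2-SVP the 4-bromophenyl member shows a reaction energy of -2.7 kcal/mol, the 1,3-dioxolan-2-yl member one of -12.5 kcal/mol, so that the 1,3-dioxolan-2-yl member lies 9.8 kcal/mol lower.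

Taken at B3LYP-D3(BJ)/def2-TZVP, the reaction energy is -2.2 kcal/mol in the 4-bromophenyl member's case and -11.0 kcal/mol in the 1,3-dioxolan-2-yl member's: a difference of 8.8 kcal/mol, and the 1,3-dioxolan-2-yl member lies lower.

The 1,3-dioxolan-2-yl member's reaction energy less the 4-bromophenyl member's equals the energy of an exchange on paper, in which the 1,3-dioxolan-2-yl member's reaction runs forwards and the 4-bromophenyl member's backwards.

The 4-bromophenyl member's reaction energy shifts by +0.5 kcal/mol between B3LYP-D3(BJ)/def2-SVP and B3LYP-D3(BJ)/def2-TZVP; the 1,3-dioxolan-2-yl member's shifts by +1.5 kcal/mol; the difference reads -9.8 kcal/mol at B3LYP-D3(BJ)/def2-SVP and -8.8 kcal/mol at B3LYP-D3(BJ)/def2-TZVP and so changes by 1.0 kcal/mol.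

In this class, where 257 pairs of 234 reactions are counted, one reaction energy shifts by 1.0 kcal/mol and a pair's difference by 0.4 kcal/mol (median sizes); in eight pairs out of ten the difference changes by 0.9 kcal/mol at most; ranking is possible at B3LYP-D3(BJ)/def2-SVP for 164 pairs: at B3LYP-D3(BJ)/def2-TZVP the ranking comes out the same in 151, opposite in none, too close to call in 13; this pair was itself counted for the class.

Looking ahead to the next pair of this class, the difference at B3LYP-D3(BJ)/def2-SVP serves as the estimate at B3LYP-D3(BJ)/def2-TZVP, to within 0.9 kcal/mol eight times out of ten; the lower member stays the lower in 151 of 164 pairs that can be ranked; for a single reaction energy the median shift is 1.0 kcal/mol: at least twice a difference's 0.4 kcal/mol; the accuracy of either level is not what these counts test.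

The rule, applied to this pair, misses by 1.0 kcal/mol, outside the 0.9 kcal/mol allowed; and the 1,3-dioxolan-2-yl member keeps the lower reaction energy from B3LYP-D3(BJ)/def2-SVP to B3LYP-D3(BJ)/def2-TZVP.

How often such an estimate holds was counted on some computed cases of the class; for further cases it may hold less often.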